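`CC(=O)O[C@H:2]1[CH:8]=[N:4][CH2:7]1>>CC(=O)O/[CH:2]=[CH:8]/[N:4]=[CH2:7]`

`CC(C)[C@H:2]1[CH:8]=[N:4][CH2:7]1>>CC(C)/[CH:2]=[CH:8]/[N:4]=[CH2:7]`

Read from left to right, both reactions drawn here are of one class: each is a four-electron ring opening of a 1-azetine.

The single change between the two structures is the group on C2: the acetoxy member carries an acetoxy group there, joined through an oxygen, and the isopropyl member carries an isopropyl group, joined through its central carbon. Each starting molecule is a four-membered ring holding one nitrogen. Going round the ring, C2 is joined to C8, C8 is double-bonded to N4, N4 is joined to the methylene carbon C7, and C7 is joined back to C2. In both members C2-C7 breaks and the ring opens. C2-C8 rises to a double bond, N4-C7 rises to a double bond, and C8-N4 drops to a single bond. The changed group therefore stands directly on an atom that loses a bond. Each product is an open chain with a methylene end on N4 and the group on C2.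

Each structure is the one optimised in the gas phase, and the solvent model is laid on it by a single point; all barriers here are electronic energies from one level, B3LYP-D3(BJ)/def2-SVP; which barrier is the lower is said only for gaps over 1.0 kcal/mol; the two barriers have one kind of zero: the reactant at its lowest located minimum.

The acetoxy member's barrier stands at 27.9 kcal/mol and the isopropyl member's at 33.2 kcal/mol in the gas phase: the two lie 5.3 kcal/mol apart, and the acetoxy member has the lower barrier.

In a conductor-like polarizable continuum model of toluene the barrier is 28.2 kcal/mol for the acetoxy member and 33.3 kcal/mol for the isopropyl member; between the two lies a gap of 5.1 kcal/mol, the acetoxy member being the lower.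

Set against the gas phase, the conductor-like model of toluene moves the acetoxy member's barrier by +0.3 kcal/mol and the isopropyl member's by +0.1 kcal/mol; the gap between the two, counted as the isopropyl member's barrier less the acetoxy member's, changes from +5.3 kcal/mol to +5.1 kcal/mol, by 0.2 kcal/mol.

Across 399 counted pairs of 336 reactions in this class, a single barrier moves by a median of 0.2 kcal/mol, the gap of a pair by a median of 0.2 kcal/mol, signs left aside; eight of ten gaps keep within 0.5 kcal/mol; among the 266 pairs with a called gap in the gas phase the order is the same in the conductor-like model of toluene for 256, the other way round for none and too close to call for 10; this pair is one of those counted.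

When a further pair of the class is taken up, the gap in the conductor-like model of toluene is usually found within 0.5 kcal/mol of the gap in the gas phase; a barrier by itself moves by 0.2 kcal/mol in the median, no further than a gap (0.2 kcal/mol); none of these numbers says how accurate the continuum model is.

This pair's own move of the gap, 0.2 kcal/mol, lies within the 0.5 kcal/mol of eight in ten; the pair's order holds: the acetoxy member has the lower barrier in the gas phase and in the conductor-like model of toluene.

How often such an estimate holds was counted on some computed cases of the class; for further cases it may hold less often.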